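`C[Si](C)(C)C[C:2]1=[CH:7][CH:9]=[CH:4][CH2:5][S:1]1`

A trimethylsilylmethyl group sits on C2, the ring carbon next to sulfur, and the other neighbour of S1 is C5, a plain ring methylene. The drawn ring has six atoms. C2 and C7 share a double bond, and so do C9 and C4. The step as drawn is `C[Si](C)(C)C[C:2]1=[CH:7][CH:9]=[CH:4][CH2:5][S:1]1>>C[Si](C)(C)C[C:2](/[CH:7]=[CH:9]\[CH:4]=[CH2:5])=[S:1]`. As drawn, from left to right, this step is a six-electron ring opening of a 2H-thiopyran, in which the bond from sulfur to the saturated ring carbon breaks, to an open-chain thiocarbonyl compound with a cis middle double bond.

Reading the drawing bond by bond, S1-C5 breaks and S1-C2 rises to a double bond. C7-C2 drops to a single bond, C9-C7 rises to a double bond, C4-C9 drops to a single bond, and C5-C4 rises to a double bond. For anyone holding this ring, two questions come up: how high is the climb to the open chain, and where does it end?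

The forecaster thought a carbon-sulfur double bond weak beside a carbon-oxygen one. It reasoned that giving up a strong carbon-sulfur single bond and a carbon-carbon double bond for a thiocarbonyl and a new carbon-carbon double bond would give back too little. The ring should then sit below the open chain, and the opening should be clearly uphill. The forecaster judged that the trimethylsilylmethyl group on C2 would shift the product and the saddle point only slightly. The forecaster reasoned that stretching S1-C5 and pyramidalising C5 would cost energy on the way up, though it was mistaken about C5, which starts tetrahedral and flattens as the ring opens. It expected that cost to offset the ease of a cyclic six-center shift of electrons.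

Now for figures, with one convention first: energies are given in electronic energy at ωB97M-V/def2-TZVP//B3LYP-D3(BJ)/def2-SVP in the gas phase and a barrier is counted from the reactant at its lowest located minimum, unless something else is named. For the climb out of the ring, the calculation gives a 31.9 kcal/mol barrier above the reactant at its lowest located minimum, in electronic energy at ωB97M-V/def2-TZVP//B3LYP-D3(BJ)/def2-SVP in the gas phase. The blind forecast of 30.0 kcal/mol for the barrier in electronic energy above the reactant at its lowest located minimum at ωB97M-V/def2-TZVP//B3LYP-D3(BJ)/def2-SVP in the gas phase lies 1.9 kcal/mol under the calculated value and counts as a hit. A second starting point is on offer, and it gives a 31.9 kcal/mol barrier above the minimum at the reactant end of the path, in electronic energy at ωB97M-V/def2-TZVP//B3LYP-D3(BJ)/def2-SVP in the gas phase.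

Next comes the choice of method. Level after level on the same structures (the saddle point and the minima on both sides, from B3LYP-D3(BJ)/def2-SVP), the barrier in electronic energy above the reactant at its lowest located minimum in the gas phase reads 24.5 kcal/mol at B3LYP-D3(BJ)/def2-SVP, 23.9 kcal/mol at B3LYP/6-31G(d), 29.7 kcal/mol at M06-2X/6-311+G(d,p), 30.3 kcal/mol at M06-2X/6-31G(d) and 31.9 kcal/mol at ωB97M-V/def2-TZVP. Each of the other methods can also be held against the one that produced the geometries. Take the first pairing: in electronic energy in the gas phase, the change from B3LYP-D3(BJ)/def2-SVP to B3LYP/6-31G(d)//B3LYP-D3(BJ)/def2-SVP moves the barrier, counted from the reactant at its lowest located minimum, by 0.6 kcal/mol: the two values count as about the same. Take a second: in electronic energy in the gas phase, the change from B3LYP-D3(BJ)/def2-SVP to M06-2X/6-31G(d)//B3LYP-D3(BJ)/def2-SVP raises the barrier, counted from the reactant at its lowest located minimum, by 5.8 kcal/mol. And the third: in electronic energy in the gas phase, the change from B3LYP-D3(BJ)/def2-SVP to M06-2X/6-311+G(d,p)//B3LYP-D3(BJ)/def2-SVP raises the barrier, counted from the reactant at its lowest located minimum, by 5.2 kcal/mol.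

That leaves the open chain itself. The path ends with a reaction energy of 25.0 kcal/mol between the minima at the two ends of the path, in electronic energy at ωB97M-V/def2-TZVP//B3LYP-D3(BJ)/def2-SVP in the gas phase. The same path shows a reaction energy of 19.4 kcal/mol between the minima at the two ends of the path, in electronic energy at B3LYP-D3(BJ)/def2-SVP in the gas phase. The step has a reaction energy of 18.5 kcal/mol between the reactant and the product, each at its lowest located minimum, in electronic energy at ωB97M-V/def2-TZVP//B3LYP-D3(BJ)/def2-SVP in the gas phase. The blind forecast of 13.0 kcal/mol for the reaction energy in electronic energy between the reactant and the product, each at its lowest located minimum at ωB97M-V/def2-TZVP//B3LYP-D3(BJ)/def2-SVP in the gas phase lies 5.5 kcal/mol under the calculated value.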